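Here is the reaction as drawn: `CN(C(=O)c1[c:1]([Cl:4])c(nn1C)C)Cc1ccc(C(C)(C)C)cc1.c1[n-:2]ccc1>>CC(c1ccc(cc1)CN(C)C(c1n(C)nc(C)[c:1]1-[n:2]1cccc1)=O)(C)C.[Cl-:4]`. C1 carries Cl4 and is part of a five-membered ring with two adjacent nitrogens. One ring neighbour of C1 bears a methyl group; the other bears an amide carbonyl, whose nitrogen holds a methyl group and a benzyl group with a tert-butyl substituent. In the pyrrolide, N2 carries the negative charge and is part of a five-membered ring of its own. What must change? C1-N2 forms and C1-Cl4 breaks.

The step is an attack of an anion at a halogen-bearing aromatic carbon.

How high is the barrier of this step? Which kind of energy do you quote, and from which zero do you count?

To fix our terms, the scale is gas-phase electronic energy, from the isolated molecules, if nothing else is said. A neural network potential named OrbMol v2 supplied both energies and geometries. For this step you get a 14.1 kcal/mol barrier above the isolated molecules, in electronic energy. The path was traced from a single initial conformer.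

What changes when you turn to free energy? Here in free energy (Grimme's treatment of low modes, 298 K, 1 atm), the barrier counted from the separate molecules lies 12.4 kcal/mol above its value in electronic energy, and the step shows a 26.5 kcal/mol barrier above the separate molecules, in free energy. Low modes after Grimme means that each vibration's entropy is taken between that of a simple oscillator and that of a free rotor, closer to the rotor the softer the vibration.

Where does the count begin, at the two partners apart or at the pair they form? The second zero gives a 33.0 kcal/mol barrier above the two partners' complex, in electronic energy. Set side by side, from the partners' complex the electronic barrier is 18.9 kcal/mol higher than from the separated molecules. Its companion is a 31.8 kcal/mol barrier above the two partners' complex, in free energy.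

And where does the step lead? This step has a -37.7 kcal/mol reaction energy between the two end minima, with the products together as one complex (a count from the complex of the reactants, not from the isolated molecules), in electronic energy. The potential approximates ωB97M-V with def2-TZVPD. To match DFT on similar steps, the energy of the saddle point was lowered by three tenths of a kcal/mol.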